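The path begins at its reactant end, before any bond has started to change. The molecule there is `C/[N:9]=[C:8](\c1cc(F)cc(F)c1)[O:3][c:5]1ccccc1`. Where does the path end? The reaction as drawn is `C/[N:9]=[C:8](\c1cc(F)cc(F)c1)[O:3][c:5]1ccccc1>>C[N:9]([C:8](c1cc(F)cc(F)c1)=[O:3])[c:5]1ccccc1`.

The step drawn here, read from left to right, is a Chapman rearrangement.

What is the starting molecule? It is an aryl imidate. Its centre is C8, which has three neighbours: N9 through a double bond, O3 through a single bond, and a carbon of an aryl ring through a single bond. O3 links C8 to C5.

What sits on the reacting atoms? N9 carries a methyl group besides its bond to C8. C5 is one carbon of a phenyl ring with no substituent, so both ring positions next to C5 carry hydrogen. O3 carries nothing beyond C8 and C5. The aryl ring on C8 is a six-membered carbon ring with two fluorine atoms, one on each meta position, and hydrogen on both ortho positions. No atom in the drawn structures carries a formal charge.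

What is the molecule at the other end? It is a tertiary amide and an isomer of the starting molecule: nothing enters and nothing leaves. C8 is now a carbonyl carbon with O3 as its oxygen. N9 carries three carbon groups: the methyl group, the phenyl ring through C5, and the acyl carbon C8. The difluorinated ring remains on C8.

Which bonds change? C5-N9 forms and C5-O3 breaks, so one bond forms and one breaks. O3-C8 rises to a double bond. C8-N9 drops to a single bond. In the reactant, the four atoms lie in the chain C5, O3, C8, N9, and C5 is joined to N9 only through O3 and C8. In the product, the chain runs O3, C8, N9, C5. The phenyl ring has passed from O3 to N9, while C8 keeps both of its neighbours O3 and N9. The methyl group, the fluorine atoms and the bonds inside both rings are the same on the two sides.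

How far have the two bonds at C5 come when the path crosses its saddle point, and where does that place this step among its class?

A bond's progress is the share made of its change in Wiberg bond order from end to end of the path; the energies, electronic, in the gas phase, at B3LYP-D3(BJ)/def2-SVP, count from the minimum at the reactant end of the path. The barrier comes to 40.3 kcal/mol, the reaction energy to -17.7 kcal/mol. At the saddle point C5-N9 measures 1.83 Å (bond order 0.50) and C5-O3 measures 1.71 Å (bond order 0.57). 46%: so far, on the mean, the two forming and breaking bonds have come at the saddle point; over 111 steps of the class, computed alike, the median is 46%, and the middle eight tenths run from 45% to 47%: this step lies at that median. Cut in two at their median reaction energy, -18.7 kcal/mol, these steps stand so: the more downhill half has its saddle points at a median of 46%, the other half at 46%: within a point of each other: in this class the two halves do not part; this step is of the less downhill half. Beside two other classes computed alike, from the most downhill on, each with its median reaction energy and the median of how far the bonds have come at its saddle points: 31 steps of the kind a gas-phase insertion of a singlet carbene into the O-H bond of a single alcohol molecule: -60.7 kcal/mol, 59%; this step's own class, 111 steps: -18.7 kcal/mol, 46%; 30 steps of the kind a four-centre elimination of a hydrogen halide: +14.2 kcal/mol, 50%. Eight of ten or more of the steps of this step's class keep within one point of its median; allow for as much on a next step of the class.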